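Let us start with what sits around the reacting atoms. In the alkene `C[C:2](C)=[CH:6]C1CCC1`, C2 carries two methyl groups, and C6 carries one hydrogen and a cyclobutyl ring. In the other partner, `[CH:3]#[N+:9][CH2-:8]`, C3 bears one hydrogen and a triple bond to N9. N9 has the formal plus charge, and its other neighbour is C8, a methylene end with the formal minus charge.

We write the whole step on the board: `[CH:3]#[N+:9][CH2-:8].C[C:2](C)=[CH:6]C1CCC1>>C[C:2]1(C)[CH:3]=[N:9][CH2:8][C@@H:6]1C1CCC1`. Two bonds form, C3-C2 and C8-C6, and C2-C6 drops to a single bond. The product holds a five-membered ring with a carbon-nitrogen double bond.

The step drawn here, read from left to right, is a 1,3-dipolar cycloaddition of a nitrile ylide to an alkene.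

How high should the climb be? The forecaster reasoned that this dipole should react readily. It thought that the substitution on the alkene should raise the barrier above that of an unsubstituted alkene. What about the end of the path? The forecaster reasoned that two new carbon-carbon sigma bonds should outweigh the loss of the alkene pi bond and one pi bond of the dipole. It judged the dipole to be a high-energy species and the ring of the product to be comfortable.

Before we write any energy on the board, we fix our terms: here the level is ωB97M-V/def2-TZVP//B3LYP-D3(BJ)/def2-SVP in the gas phase, energies are told in electronic energy and a barrier is measured from the separated molecules, save where something else is named. The calculation finds a barrier that comes to 10.4 kcal/mol in electronic energy above the separated molecules at ωB97M-V/def2-TZVP//B3LYP-D3(BJ)/def2-SVP in the gas phase. The blind forecast of 10.0 kcal/mol for the barrier in electronic energy above the separated molecules at ωB97M-V/def2-TZVP//B3LYP-D3(BJ)/def2-SVP in the gas phase lies 0.4 kcal/mol under the calculated value and counts as a hit.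

Now we go through the kinds of energy. We begin with zero-point energy, which brings a barrier that comes to 11.6 kcal/mol in electronic energy with zero-point energy above the separated molecules at ωB97M-V/def2-TZVP//B3LYP-D3(BJ)/def2-SVP in the gas phase. Enthalpy brings a barrier that comes to 10.9 kcal/mol in enthalpy above the separated molecules at ωB97M-V/def2-TZVP//B3LYP-D3(BJ)/def2-SVP in the gas phase. Free energy brings a barrier that comes to 24.0 kcal/mol in free energy (harmonic, 1 atm) above the separated molecules at ωB97M-V/def2-TZVP//B3LYP-D3(BJ)/def2-SVP in the gas phase.

The treatment after Grimme gives each vibration an entropy between that of a harmonic oscillator and that of a free rotor, and the softer the vibration, the closer it sits to the rotor, while zero-point energy and enthalpy stay harmonic. With that treatment we reach a barrier that comes to 24.1 kcal/mol in free energy (low modes after Grimme, 1 atm) above the separated molecules at ωB97M-V/def2-TZVP//B3LYP-D3(BJ)/def2-SVP in the gas phase. The change of standard state gives a barrier that comes to 22.1 kcal/mol in free energy (harmonic, 1 M) above the separated molecules at ωB97M-V/def2-TZVP//B3LYP-D3(BJ)/def2-SVP in the gas phase. Low modes after Grimme at that standard state give a barrier that comes to 22.2 kcal/mol in free energy (low modes after Grimme, 1 M) above the separated molecules at ωB97M-V/def2-TZVP//B3LYP-D3(BJ)/def2-SVP in the gas phase.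

We turn to the level of theory. One set of structures, the saddle point and the minima on both sides as optimised at B3LYP-D3(BJ)/def2-SVP, gives a barrier in electronic energy above the separated molecules in the gas phase of 7.7 kcal/mol at B3LYP-D3(BJ)/def2-SVP, 6.4 kcal/mol at B3LYP-D3(BJ)/6-31G(d), 7.9 kcal/mol at M06-2X/6-31G(d), 7.0 kcal/mol at PBE0-D3(BJ)/def2-SVP and 10.4 kcal/mol at ωB97M-V/def2-TZVP.

The continuum solvents come last. Going from the gas phase to a conductor-like polarizable continuum model of acetonitrile at B3LYP-D3(BJ)/def2-SVP, in electronic energy, raises the barrier, counted from the separated molecules, by 2.7 kcal/mol. The other solvent comes next. Going from the gas phase to a conductor-like polarizable continuum model of toluene at B3LYP-D3(BJ)/def2-SVP, in electronic energy, raises the barrier, counted from the separated molecules, by 1.5 kcal/mol.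

Where does the step lead? The path ends at a -70.0 kcal/mol reaction energy in electronic energy between the minima at the two ends of the path at ωB97M-V/def2-TZVP//B3LYP-D3(BJ)/def2-SVP in the gas phase. We close with a -75.0 kcal/mol reaction energy in electronic energy between the separate, relaxed molecules of the two sides at ωB97M-V/def2-TZVP//B3LYP-D3(BJ)/def2-SVP in the gas phase. The blind forecast of -57.0 kcal/mol for the reaction energy in electronic energy between the separate, relaxed molecules of the two sides at ωB97M-V/def2-TZVP//B3LYP-D3(BJ)/def2-SVP in the gas phase lies 18.0 kcal/mol over the calculated value.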